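Given `COC(=O)[C:5](C#N)=[N+:1]=[N-:2].C[CH:9]=[CH2:3]>>COC(=O)[C@@:5]1(C#N)[N:1]=[N:2][C@H:9](C)[CH2:3]1`, which bonds change, and how high is the barrier of this step?

The ring of atoms in which the bonds change has five members at the saddle point: C5, N1, N2, C9 and C3, with C3 closing the ring onto C5. Three of these atoms belong to the diazo compound. C5 carries the ester group and the cyano group and is drawn with a double bond to N1. N1 bears a formal positive charge, and the terminal N2 bears a formal negative charge. The other two atoms belong to propene: C9 carries the methyl group and one hydrogen, C3 is the methylene end, and a double bond joins them.

The labels pair the ends of the two fragments in one way: C5 meets the methylene end C3, and N2 meets the methyl-bearing C9. So two bonds form, C5-C3 and N2-C9. Each of them joins an end of the diazo fragment to an end of the propene fragment. In the same step C5-N1 drops to a single bond and C3-C9 drops to a single bond. N1 and N2 are drawn with a double bond on both sides of the arrow.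

The drawn product holds a ring of five atoms with no formal charge on any of them. C5 has four neighbours there: the ester carbon, the cyano carbon, N1 and C3. C9 has the methyl carbon, N2, C3 and one hydrogen, and both C5 and C9 are drawn as stereocentres.

No structure was relaxed in a solvent: each number there rests on single points at the gas-phase geometries and is set against the gas phase; energies are electronic, at B3LYP-D3(BJ)/def2-SVP, the barrier counted from the complex of the two partners; 0.5 kcal/mol or less counts as about the same.

The calculation finds a barrier of 21.4 kcal/mol in the gas phase for this step.

The methyl group stays on C9 through the step, and the ester and cyano groups stay on C5.

In acetonitrile the conductor-like model raises the barrier by 0.5 kcal/mol and SMD lowers it by 0.2 kcal/mol: both count as about the same as in the gas phase.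

In toluene the conductor-like model raises the barrier by 0.3 kcal/mol and SMD lowers it by 0.2 kcal/mol: both count as about the same as in the gas phase.

Between the two solvents in the conductor-like model the barrier differs by 0.2 kcal/mol, which counts as about the same.

Charges are IAO charges.

The labelled atoms are C5, which carries the ester and cyano groups, N1 and N2 of the diazo unit, and C9 and C3 of propene; at them C5-C3 forms, N2-C9 forms, C5-N1 drops to a single bond and C3-C9 drops to a single bond.

At the transition state the labelled atoms bear 0.28 e less charge, signs aside, than at the reactant end of the path.

Of every 100 steps computed alike whose labelled atoms bear over 0.10 e less charge, signs aside, at the transition state, acetonitrile in the conductor-like model lowers the barrier in 31, leaves it about the same in 37 and raises it in 32: this step is one of the 37 with about the same barrier; in SMD acetonitrile leaves this step's barrier about the same.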